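The reaction as drawn is `[CH2:8]=[N+:7]=[N-:3].COC(OC)[C:1]#[CH:5]>>COC(OC)[C:1]1=[CH:5][N:3]=[N:7][CH2:8]1`. The diazo carbon C8 of `[CH2:8]=[N+:7]=[N-:3]` bonds to C1 of the alkyne `[CH:5]#[C:1]C(OC)OC`, the alkyne carbon that carries the dimethyl acetal, and the terminal nitrogen N3 bonds to the other alkyne carbon, C5. Two bonds form, C8-C1 and N3-C5, and a ring of five atoms closes. In the drawn product C8-N7 drops to a single bond, and C1-C5 drops from a triple to a double bond. The acetal stands next to a reacting atom and is the same in both reactions. The second reaction starts from `CC(=O)[CH:8]=[N+:7]=[N-:3]`, where an acetyl group replaces one of the two hydrogens on C8. The change therefore sits directly on an atom at which a new bond forms, and the two reactions are called here the hydrogen member and the acetyl member.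

The forecaster reasoned that the reaction would depend on how high the filled frontier orbital of the dipole sat and how easily the dipole bent. It expected the carbonyl to conjugate with the diazo carbon and to spread the negative charge there. The filled orbital should then sit lower, and the carbon end should be a poorer nucleophile toward C1. The forecaster also reasoned that the same conjugation would stabilise the planar starting dipole, and that bending at C8 would cost extra energy. It expected the hydrogen member to have the lower barrier, and it guessed a clear gap to the acetyl member.

What follows is electronic energy at ωB97M-V/def2-TZVP on geometries from B3LYP-D3(BJ)/def2-SVP in the gas phase, with each barrier counted from the separated molecules, wherever nothing else is named. The blind forecast that the hydrogen member would have the lower barrier holds: the barrier in electronic energy above the separated molecules at ωB97M-V/def2-TZVP//B3LYP-D3(BJ)/def2-SVP in the gas phase for the hydrogen member, 13.9 kcal/mol, is lower than that for the acetyl member, 15.4 kcal/mol. From one member to the other, the barrier in electronic energy above the separated molecules at ωB97M-V/def2-TZVP//B3LYP-D3(BJ)/def2-SVP in the gas phase of the acetyl member lies 1.5 kcal/mol above that of the hydrogen member. Concerning the size of that gap, the blind forecast of 4.0 kcal/mol for the gap by which the hydrogen member would lie below the other, both barriers taken in electronic energy above the separated molecules at ωB97M-V/def2-TZVP//B3LYP-D3(BJ)/def2-SVP in the gas phase, came out 2.5 kcal/mol too large.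

The transition states come next, and for them the bond orders are of Wiberg's kind, in the IAO basis, at B3LYP-D3(BJ)/def2-SVP. The acetyl group stands on C8. The bond to ask about now is C8-C1, the one that forms at that atom. The two members are about the same in the mean share of their change in bond order that the two forming bonds have made and the share of its change in bond order that C8-C1 has made, all at the transition state. That leaves N3-C5, which forms at the terminal nitrogen, at the other end of the dipole. Here the share of its change in bond order that N3-C5 has made at the transition state of the hydrogen member, 21%, is smaller than that at the transition state of the acetyl member, 27%. On how evenly the two forming bonds change, the synchronicity at the transition state of the acetyl member, 0.95, is larger than that at the transition state of the hydrogen member, 0.85. As for the position along the path, the transition state is early in both members.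

The step ends in the ring `COC(OC)C1=CN=NC1` for the hydrogen member and in `COC(OC)C1=CN=N[C@@H]1C(C)=O` for the acetyl member. Between these ends and the starting molecules, the reaction energy in electronic energy between the separate, relaxed molecules of the two sides at ωB97M-V/def2-TZVP//B3LYP-D3(BJ)/def2-SVP in the gas phase for the acetyl member, -51.8 kcal/mol, is higher than that for the hydrogen member, -59.3 kcal/mol. The geometry calculation itself supplies its own pair of barriers: the barrier in electronic energy above the separated molecules at B3LYP-D3(BJ)/def2-SVP in the gas phase for the hydrogen member, 10.1 kcal/mol, and that for the acetyl member, 10.3 kcal/mol, are about the same.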